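Groups at the reacting atoms, straight off the drawing `COC[C:5](=[CH2:9])[CH2:3][N+:4](C)(C)[O-:7]>>COC[C:5]([CH2:9][O:7][N:4](C)C)=[CH2:3]`: two methyl groups on N4, a methoxymethyl group on C5, and nothing but hydrogens on C3 and C9. The step drawn here, read from left to right, is a [2,3]-Meisenheimer rearrangement of an allylic amine oxide. Left side: one neutral molecule, an amine oxide, with a formal plus on N4 and a formal minus on O7. N4 sits on C3, a methylene carbon attached to C5, and C5 is double-bonded to the terminal methylene C9. Read as a chain, the reacting atoms run O7, N4, C3, C5, C9. Right side: one neutral molecule again, a hydroxylamine ether with no formal charges anywhere. The new bond is C9-O7, which joins the two ends of that chain. C3-N4 breaks. The allyl unit is now bound through C9 to O7, where the reactant has it bound through C3 to N4. C5-C3 rises to a double bond, and C3 becomes the terminal methylene of the product. C9-C5 drops to a single bond, and C9 becomes the methylene carbon on oxygen.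

Energies, geometries and harmonic frequencies alike come from B3LYP-D3(BJ)/def2-SVP, gas phase; in this class one molecule becomes another; the two reaction energies told here are taken between the reactant and the product, each at its lowest located minimum, as the product side's energy less the reactant side's; each species counts as an ideal gas at 1 atm, 298.15 K; what is called the entropy term is minus the temperature times the change of entropy: plus where entropy is lost, minus where it is gained. In electronic energy the reaction energy is -14.9 kcal/mol, in free energy -15.9 kcal/mol: this step's correction comes to -1.0 kcal/mol. The number of molecules stays the same, so translation and nearly all rotation carry over: the entropy term alone comes to -0.8 kcal/mol; beside the entropy term stands -0.2 kcal/mol of zero-point energy and thermal enthalpy. Taking every class together, over 17,607 computed steps in which one molecule becomes another, none larger than 26 non-hydrogen atoms, the corrections have their median at +0.1 kcal/mol; -1.6 kcal/mol to +3.1 kcal/mol holds four in five; for a step whose class is not counted, that gives the rule by the count of molecules: the electronic reaction energy as it stands, margin 3.0 kcal/mol. For the 91 steps counted in this class alone the correction has a median of -1.8 kcal/mol and spans -2.5 kcal/mol to -1.0 kcal/mol in four cases of five; this step's own correction lies at the upper end of that range. With the class known, take 1.8 kcal/mol off a further step's electronic reaction energy to get the one in free energy, with a margin of 0.8 kcal/mol, that range's farthest reach from its median, which covers at least four in five of the counted steps; what the margin covers is the correction's spread, not the error of a reaction energy. Here the rule by the count of molecules leaves -14.9 kcal/mol as it stands, and the calculation gives -15.9 kcal/mol: a gap of 1.0 kcal/mol, inside that rule's margin of 3.0 kcal/mol. The class's rule yields -14.9 kcal/mol less 1.8 kcal/mol, that is -16.7 kcal/mol, and leaves 0.8 kcal/mol to the computed -15.9 kcal/mol: inside the class's margin of 0.8 kcal/mol; here the class's rule comes nearer.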